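The forecaster saw no energy, no length, no bond order, no charge and no orbital energy from the calculation. It saw the structures, the bonds that change, the level, the medium and what was asked. The step as drawn is `c1ccc([N+:1](=[CH2:9])[O-:3])cc1.N#C/[CH:4]=[CH:7]\C#N>>N#C[C@@H:4]1[CH2:9][N:1](c2ccccc2)[O:3][C@@H:7]1C#N`. As drawn, from left to right, this step is a 1,3-dipolar cycloaddition of a nitrone to an alkene. Partner A is `[CH2:9]=[N+:1]([O-:3])c1ccccc1`, which bears N1, O3 and C9, and partner B is `N#C/[CH:4]=[CH:7]\C#N`, which bears C4 and C7.

What does the drawing settle by itself? Two bonds form, C9-C4 and O3-C7. C9-N1 drops to a single bond, and C4-C7 drops to a single bond. The product holds a five-membered ring. In that ring N1 is bonded to O3 and keeps its phenyl group. C9 is a methylene end with two hydrogens, and C4 and C7 each carry one cyano group and one hydrogen.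

How should such a pair behave? The forecaster reasoned that the nitrone would be the electron-rich partner, but mistook C9 for its most nucleophilic site, which in a nitrone is the oxygen. It reasoned that the two cyano groups would make the alkene strongly electron-poor and would lower its empty orbital considerably. C9 should be easy to reach with no substituent on it. The forecaster judged the two cyano groups and the open C9 end to be what would fix the barrier, and it guessed a figure for that height.

Where would the new bonds stand at the saddle point? The forecaster reasoned that a symmetric alkene could bring no unevenness of its own, so that any difference would have to come from the dipole. It expected the carbon end to engage first and the oxygen end to trail as the more weakly bonding, more electronegative terminus. C9-C4 should therefore be clearly shorter than O3-C7 at the transition state. The forecaster concluded that both forming bonds should still be long, and that the transition state would be early on the path.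

What does the calculation make of the path? In the calculation the path runs in one stage, and the transition state is exo.

Now the lengths at the saddle point. The optimised structure has C9-C4 at 2.12 Å at the transition state, and the forecast of 2.18 Å for C9-C4 is 0.06 Å longer than the calculated value and counts as a hit. On the oxygen side the structure shows O3-C7 at 2.09 Å. The forecast of 2.38 Å for O3-C7 is 0.29 Å longer than the calculated value. For scale, the product has C9-C4 at 1.55 Å at the product end of the path and O3-C7 at 1.45 Å.

Lengths are one measure, and electrons give another. By bond order is meant the Wiberg bond order in the IAO basis, by charge the IAO charge, at B3LYP-D3(BJ)/def2-SVP. How far have the bonds come? The computed saddle point has C9-C4 with a bond order of 0.42 at the transition state and O3-C7 with a bond order of 0.36. The two bonds drawn double in the reactants show C9-N1 with a bond order of 1.33 and C4-C7 with a bond order of 1.36. C9-C4 stands at 44% of its change in bond order, and O3-C7 stands at 37% of its change in bond order. On average the two forming bonds stand at 40% of their change in bond order. The pair of forming bonds comes with a synchronicity of 0.91 at the transition state. The blind forecast that the transition state would be early does not hold: the saddle point is central.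

Where does the charge go on the way there? Partner A has given up 0.13 e of charge at the transition state, and partner B has taken up 0.13 e of charge at the transition state. At the methylene end the atom goes from -0.23 e on C9 at the reactant end of the path to -0.16 e on C9 at the transition state. The oxygen end goes from -0.52 e on O3 at the reactant end of the path to -0.39 e on O3 at the transition state. On the alkene the atom facing the methylene end goes from -0.15 e on C4 at the reactant end of the path to -0.20 e on C4 at the transition state.

Which pairing of frontier orbitals lies closer? Partner A has the HOMO of partner A at -6.2 eV at B3LYP-D3(BJ)/def2-SVP and the LUMO of partner A at -1.6 eV at B3LYP-D3(BJ)/def2-SVP. Partner B has the HOMO of partner B at -8.5 eV at B3LYP-D3(BJ)/def2-SVP and the LUMO of partner B at -3.2 eV at B3LYP-D3(BJ)/def2-SVP. The gap from the HOMO of partner A to the LUMO of partner B at B3LYP-D3(BJ)/def2-SVP, 3.0 eV, is smaller than the gap from the HOMO of partner B to the LUMO of partner A at B3LYP-D3(BJ)/def2-SVP, 6.9 eV.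

What does it cost to bring the two molecules into their shapes at the saddle point, and what comes back? For the energies, unless something else is named, an energy here is an electronic energy at ωB97M-V/def2-TZVP on geometries from B3LYP-D3(BJ)/def2-SVP in the gas phase and a barrier is counted from the separated molecules. Partner A pays an electronic distortion energy of partner A of 12.3 kcal/mol at B3LYP-D3(BJ)/def2-SVP in the gas phase. Partner B pays an electronic distortion energy of partner B of 10.1 kcal/mol at B3LYP-D3(BJ)/def2-SVP in the gas phase. Against these stands an electronic interaction energy of -23.2 kcal/mol between the two distorted partners at the transition state at B3LYP-D3(BJ)/def2-SVP in the gas phase.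

What does the whole step deliver? The calculation arrives at a reaction energy that comes to -33.2 kcal/mol in electronic energy between the separate, relaxed molecules of the two sides at ωB97M-V/def2-TZVP//B3LYP-D3(BJ)/def2-SVP in the gas phase.

How high is the climb to the saddle point? The computed path has a barrier that comes to 4.2 kcal/mol in electronic energy above the separated molecules at ωB97M-V/def2-TZVP//B3LYP-D3(BJ)/def2-SVP in the gas phase. The blind forecast of 9.5 kcal/mol for the barrier in electronic energy above the separated molecules at ωB97M-V/def2-TZVP//B3LYP-D3(BJ)/def2-SVP in the gas phase lies 5.3 kcal/mol over the calculated value.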